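The bonds to be made and broken can be read from the reaction as drawn, `CC[C:4](=[O:2])/[CH:7]=[C:6](/C)[O:1][C:9](=O)c1cccc(F)c1>>CC/[C:4]([O:2][C:9](=O)c1cccc(F)c1)=[CH:7]/[C:6](C)=[O:1]`: O2-C9 forms and O1-C9 breaks. As drawn, from left to right, this step is a 1,5-shift of an acyl group between the two oxygens of an enol ester of a 1,3-dicarbonyl compound. The acyl group that changes its oxygen is a benzoyl group: C9 bears an unlabelled, doubly bonded oxygen and a benzene ring with fluorine at a meta position. In the reactant, C9 is bonded to O1, the oxygen on C6. Besides O1, C6 bears a methyl group and is joined by a double bond to C7, a carbon with one hydrogen. C7 is joined by a single bond to C4, a ketone carbon whose oxygen is O2 and which bears an ethyl group. As drawn, C4 and O1 stand on the same side of the C7-C6 double bond. The five atoms O1, C6, C7, C4 and O2 form the chain that links the two oxygens, and each bond along it changes. C4-C7 rises to a double bond, C7-C6 drops to a single bond, C6-O1 rises to a double bond, and O2-C4 drops to a single bond. The product, `CC/[C:4](=[CH:7]/[C:6](C)=[O:1])[O:2][C:9](=O)c1cccc(F)c1`, is an isomer of the reactant and an enol ester in its own right. The new ketone carbon is C6, with O1 as its oxygen and the methyl group beside it, while C4 bears the ethyl group and O2, which now carries the acyl group. As drawn, O2 and C6 stand on the same side of the new C4-C7 double bond. Electronic energies in the gas phase, barriers from the reactant at its lowest located minimum; both levels on geometries from B3LYP-D3(BJ)/def2-SVP. This step's barrier reads 18.4 kcal/mol at M06-2X/def2-TZVP and 15.9 kcal/mol at ωB97M-V/def2-TZVP, a move by -2.5 kcal/mol. That move has a median of -2.1 kcal/mol in its class (160 steps computed alike) and runs from -2.6 kcal/mol to -1.7 kcal/mol in eight of ten: this step lies inside that span. What to allow for on a next step of this class computed alike: 0.5 kcal/mol around the barrier at M06-2X/def2-TZVP with the class's median added, as in eight of ten or more of these steps. For this step the sum is 16.3 kcal/mol and the barrier at ωB97M-V/def2-TZVP 15.9 kcal/mol: 0.4 kcal/mol apart, within the allowance.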